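Start with what the drawing settles, and claim nothing beyond it. The 3-furyl member runs as `c1ccc([CH:5]=[N+:9]=[N-:3])cc1.c1cc(C[C:1]#[CH:2])co1>>c1ccc([C@H:5]2[N:9]=[N:3][CH:2]=[C:1]2Cc2ccoc2)cc1`, the methoxycarbonyloxy member as `c1ccc([CH:5]=[N+:9]=[N-:3])cc1.COC(=O)OC[C:1]#[CH:2]>>COC(=O)OC[C:1]1=[CH:2][N:3]=[N:9][C@H:5]1c1ccccc1`. The diazo carbon C5 carries the phenyl ring and one hydrogen, and N3 is the terminal nitrogen, joined to C5 through N9. On the alkyne, C2 carries a hydrogen and C1 carries a methylene. The two bonds that must form are C5-C1 and N3-C2. They close a five-membered ring, in which C5-N9 drops to a single bond and C1-C2 to a double bond.

What differs between the two members? Only the group on that methylene: a 3-furyl ring in one, a methoxycarbonyloxy group in the other. It stands on neither C1 nor C2, but one atom away from C1, and the diazo partner is the same molecule in both. Can a group placed there reach the reacting atoms at all, and in which direction?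

The forecaster reasoned that neither group could conjugate with the triple bond across the methylene. The forecaster assumed that the diazo compound would act as a nucleophilic partner. The forecaster thought that the carbonate oxygen would withdraw electrons by induction and make C1 and C2 better acceptors. The forecaster judged that the 3-furyl group would be neutral at best. The forecaster reasoned that the effect would arrive weakened through one saturated carbon. The forecaster expected the methoxycarbonyloxy member to have the lower barrier and guessed at the size of the gap too.

Unless something else is named, barriers are counted from the separated molecules and given in electronic energy, in the gas phase, at ωB97M-V/def2-TZVP//B3LYP-D3(BJ)/def2-SVP. The blind forecast that the methoxycarbonyloxy member would have the lower barrier holds: the barrier in electronic energy above the separated molecules at ωB97M-V/def2-TZVP//B3LYP-D3(BJ)/def2-SVP in the gas phase for the 3-furyl member, 16.2 kcal/mol, is higher than that for the methoxycarbonyloxy member, 14.3 kcal/mol. On the size of the gap, the blind forecast of 1.5 kcal/mol for the gap by which the methoxycarbonyloxy member would lie below the other, both barriers taken in electronic energy above the separated molecules at ωB97M-V/def2-TZVP//B3LYP-D3(BJ)/def2-SVP in the gas phase, came out 0.4 kcal/mol too small, which counts as a hit. Stated from one member to the other, the barrier in electronic energy above the separated molecules at ωB97M-V/def2-TZVP//B3LYP-D3(BJ)/def2-SVP in the gas phase of the 3-furyl member lies 1.9 kcal/mol above that of the methoxycarbonyloxy member.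

A gap between two barriers leaves the next question open: how do the bonds stand at each transition state? The group sits next to C1, which brings up C5-C1, and then N3-C2 at the other end of the alkyne. Two things have to be known for each bond: its length, and the share of its change in bond order that it has made. The bond orders are of Wiberg's kind, in the IAO basis, at B3LYP-D3(BJ)/def2-SVP. Taken bond by bond, the two members are about the same in the C5-C1 distance, the N3-C2 distance, the share of its change in bond order that C5-C1 has made and the share of its change in bond order that N3-C2 has made, all at the transition state.

And where on the path does each saddle point stand? The transition state is early in both members.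

Where does the step end? The reaction energy in electronic energy between the separate, relaxed molecules of the two sides at ωB97M-V/def2-TZVP//B3LYP-D3(BJ)/def2-SVP in the gas phase for the 3-furyl member, -54.7 kcal/mol, is higher than that for the methoxycarbonyloxy member, -56.9 kcal/mol.

Does the gap depend on the method used for the energies? The barrier in electronic energy above the separated molecules at B3LYP-D3(BJ)/def2-SVP in the gas phase for the 3-furyl member, 12.0 kcal/mol, is higher than that for the methoxycarbonyloxy member, 9.7 kcal/mol.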